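At the reactant end of the path, before any bond has started to change, there are two separate molecules, a nitrone and an alkyne, and every atom still has the neighbours that the drawing gives it. The step as drawn, with labels on the reacting atoms, is `C/[N+:6]([O-:2])=[CH:9]/C1CC1.FC(F)[C:7]#[CH:8]>>C[N:6]1[O:2][C:7](C(F)F)=[CH:8][C@H:9]1C1CC1`. As drawn, from left to right, this step is a 1,3-dipolar cycloaddition of a nitrone to an alkyne.

In the nitrone, N6 carries a methyl group, the oxygen O2 and a double bond to C9. Formally, N6 bears the positive charge and O2 the negative one. C9 carries one hydrogen and a cyclopropyl group, which is attached through one carbon of its three-membered ring. The reacting atoms of this partner are thus the chain O2, N6, C9, with a carbon group on each of N6 and C9 and none on O2.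

In the alkyne, a triple bond joins C7 and C8. The two ends are different. C7 bears a difluoromethyl group, whose carbon carries two fluorine atoms and one hydrogen, while C8 bears a single hydrogen.

Two bonds form in this step. C9-C8 joins the cyclopropyl-bearing carbon of the nitrone to the hydrogen-bearing end of the alkyne. O2-C7 joins the nitrone oxygen to the alkyne carbon that bears the difluoromethyl group. C9-N6 drops to a single bond. C8-C7, a triple bond in the alkyne, stands as a double bond in the product. N6-O2 is drawn as a single bond on both sides of the reaction.

The product is a neutral molecule with a five-membered ring, which runs N6, O2, C7, C8, C9 and back to N6. In that ring, N6 still carries its methyl group and C7 its difluoromethyl group. C8 still carries its hydrogen. C9 is a stereocentre as drawn, with hydrogen, the cyclopropyl group, N6 and C8 as its four neighbours.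

At the saddle point, the reacting atoms form a ring of five atoms. The drawing fixes the two ends of the path, and the position of the saddle point between them is a matter for the calculation.

At B3LYP-D3(BJ)/def2-SVP in the gas phase: electronic energies, counted from the complex of the two partners; a bond's progress is the share made of its change in Wiberg bond order between the path's two ends. 14.8 kcal/mol is the barrier, -41.5 kcal/mol the reaction energy. The saddle point has C9-C8 at 2.19 Å (bond order 0.34) and O2-C7 at 2.10 Å (bond order 0.31). 31%: so far, on the mean, the two forming bonds have come at the saddle point; over 258 steps of the class, computed alike, the median is 31%, and the middle eight tenths run from 28% to 33%: this step lies inside that span. Halved at the median of their reaction energies, -43.2 kcal/mol, these steps show a median of 29% at the saddle points of the more downhill half and of 32% in the other half: in this class the bonds have come less far at the saddle points of the more downhill steps; this step is of the less downhill half. The 167 classes computed alike, cut in three by their median reaction energies: in the most downhill third (-107.9 kcal/mol to -35.0 kcal/mol) the classes' saddle points lie at a median of 26%, in the middle third at 39%, in the third at the uphill end (-7.8 kcal/mol to +38.4 kcal/mol) at 51%; this step's class, at -43.2 kcal/mol, is of the first third; for related steps textbooks know this direction, the more downhill the earlier the saddle point, as the Hammond postulate. In this step's class the bonds have come within 3 points of the class's median in eight of ten or more of the steps: so much to allow for on a next step of the class; less far the more downhill that next step is.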